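Student: When somebody quotes "the barrier" for this cycloaddition, which number is meant?

Tutor: Let us begin with the drawn molecules. The diene `CO[C:9]1=[CH:2]C[CH:7]=[CH:5]1` is a five-membered ring, and its methoxy group sits on C9, next to C2. The atoms C2, C9, C5 and C7 make up the diene unit, with C2 and C7 as its ends. The alkene `[CH2:3]=[C:1](C#N)C#N` carries both cyano groups on C1, while C3 is a plain methylene end. In the product `CO[C:9]1=[CH:5][C@H:7]2C[C@@H:2]1[C:1](C#N)(C#N)[CH2:3]2` two new bonds are drawn. C2-C1 forms, and C7-C3 forms. C2-C9 drops to a single bond, C5-C7 drops to a single bond, C1-C3 drops to a single bond, and C9-C5 rises to a double bond. At the saddle point the reacting atoms form a ring of six.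

A forecaster who saw only these structures tried both energies. The forecaster reasoned that two cyano groups on one carbon would leave the alkene very poor in electrons. It reasoned that a cyclopentadiene should react readily because its ends are already locked in the right arrangement. With the methoxy group pushing electrons into the diene, the barrier was expected to be low. The forecaster argued that trading two pi bonds for two sigma bonds should release much energy, and it thought that the bicyclic skeleton would take little of that back.

Now a convention is needed: barriers are counted from the separated molecules; unless something else is named they are given in electronic energy, in the gas phase, at ωB97M-V/def2-TZVP//B3LYP-D3(BJ)/def2-SVP. For the saddle point the calculation gives a barrier of 7.4 kcal/mol in electronic energy above the separated molecules at ωB97M-V/def2-TZVP//B3LYP-D3(BJ)/def2-SVP in the gas phase. On the height of the climb, the blind forecast of 10.0 kcal/mol for the barrier in electronic energy above the separated molecules at ωB97M-V/def2-TZVP//B3LYP-D3(BJ)/def2-SVP in the gas phase lies 2.6 kcal/mol over the calculated value. The adduct is reached with a reaction energy in electronic energy between the separate, relaxed molecules of the two sides at ωB97M-V/def2-TZVP//B3LYP-D3(BJ)/def2-SVP in the gas phase that comes to -33.3 kcal/mol. The blind forecast of -31.0 kcal/mol for the reaction energy in electronic energy between the separate, relaxed molecules of the two sides at ωB97M-V/def2-TZVP//B3LYP-D3(BJ)/def2-SVP in the gas phase lies 2.3 kcal/mol over the calculated value.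

The same geometries can be given to other levels, and the barrier in electronic energy above the separated molecules in the gas phase, always with the saddle point and the minima on both sides as optimised at B3LYP-D3(BJ)/def2-SVP, comes to 0.6 kcal/mol at B3LYP-D3(BJ)/def2-SVP, -0.6 kcal/mol at B3LYP-D3(BJ)/6-31G(d), -2.1 kcal/mol at PBE0-D3(BJ)/def2-SVP, 6.0 kcal/mol at ωB97X-D/6-311+G(d,p) and 7.4 kcal/mol at ωB97M-V/def2-TZVP. Each can be set against the geometry's own level. With another basis set, in electronic energy in the gas phase, the change from B3LYP-D3(BJ)/def2-SVP to B3LYP-D3(BJ)/6-31G(d)//B3LYP-D3(BJ)/def2-SVP lowers the barrier, counted from the separated molecules, by 1.1 kcal/mol. With another functional, in electronic energy in the gas phase, the change from B3LYP-D3(BJ)/def2-SVP to PBE0-D3(BJ)/def2-SVP//B3LYP-D3(BJ)/def2-SVP lowers the barrier, counted from the separated molecules, by 2.6 kcal/mol. For a third pairing, in electronic energy in the gas phase, the change from B3LYP-D3(BJ)/def2-SVP to ωB97X-D/6-311+G(d,p)//B3LYP-D3(BJ)/def2-SVP raises the barrier, counted from the separated molecules, by 5.4 kcal/mol.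

The medium comes at the end of the tour. For acetonitrile, going from the gas phase to a conductor-like polarizable continuum model of acetonitrile at B3LYP-D3(BJ)/def2-SVP, in electronic energy, lowers the barrier, counted from the separated molecules, by 1.3 kcal/mol, and going from the gas phase to the SMD (solvation model based on density) continuum model of acetonitrile at B3LYP-D3(BJ)/def2-SVP, in electronic energy, lowers the barrier, counted from the separated molecules, by 1.1 kcal/mol. For toluene, going from the gas phase to a conductor-like polarizable continuum model of toluene at B3LYP-D3(BJ)/def2-SVP, in electronic energy, moves the barrier, counted from the separated molecules, by 0.7 kcal/mol, which counts as about the same, and going from the gas phase to the SMD (solvation model based on density) continuum model of toluene at B3LYP-D3(BJ)/def2-SVP, in electronic energy, moves the barrier, counted from the separated molecules, by 0.1 kcal/mol, which counts as about the same.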